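`C=C[C:3]([CH:7]=[CH2:6])=[O:8].CO[C:9](OC)=[CH2:4]`

C3 is a ketone carbon that carries O8 and two vinyl groups, one of which runs through C7 to the terminal C6. C9 carries two methoxy groups and is doubly bonded to the methylene end C4. The reaction as drawn is `C=C[C:3]([CH:7]=[CH2:6])=[O:8].CO[C:9](OC)=[CH2:4]>>C=C[C:3]1=[CH:7][CH2:6][CH2:4][C:9](OC)(OC)[O:8]1`. As drawn, from left to right, this step is a hetero-Diels-Alder reaction of a heterodiene with an alkene. The bonds C6-C4 and O8-C9 form. C3-O8 drops to a single bond, C6-C7 drops to a single bond, and C4-C9 drops to a single bond. C3-C7 rises to a double bond. The product `C=CC1=CCCC(OC)(OC)O1` holds a six-membered ring.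

The forecaster reasoned that the two methoxy groups would push electron density onto C4. It reasoned that the conjugated ketone would be poor in electrons and that C4 would attack C6. It expected O8 to close onto C9 once cationic charge had built up there. The forecaster judged that such a matched pairing should give a lower barrier than an all-carbon case of the same class. Exchanging two double bonds for two new single bonds should release energy. The forecaster argued that the strong carbon-oxygen double bond and the lost conjugation of the methoxy-bearing alkene would make the release smaller than in an all-carbon case. It expected the new centre with three oxygens on C9 and the conjugated enol ether to offset part of this loss.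

For the numbers that come next, unless the sentence names something else, read every energy as electronic energy at ωB97M-V/def2-TZVP on geometries from B3LYP-D3(BJ)/def2-SVP in the gas phase and every barrier as measured from the separated molecules. The calculation finds a 9.9 kcal/mol barrier in electronic energy above the separated molecules at ωB97M-V/def2-TZVP//B3LYP-D3(BJ)/def2-SVP in the gas phase. The blind forecast of 12.0 kcal/mol for the barrier in electronic energy above the separated molecules at ωB97M-V/def2-TZVP//B3LYP-D3(BJ)/def2-SVP in the gas phase was 2.1 kcal/mol too high.

Now the kind of energy. Zero-point energy brings an 11.8 kcal/mol barrier in electronic energy with zero-point energy above the separated molecules at ωB97M-V/def2-TZVP//B3LYP-D3(BJ)/def2-SVP in the gas phase. Enthalpy brings an 11.0 kcal/mol barrier in enthalpy above the separated molecules at ωB97M-V/def2-TZVP//B3LYP-D3(BJ)/def2-SVP in the gas phase. The free energy of the same saddle point comes out as a 25.5 kcal/mol barrier in free energy (harmonic, 1 atm) above the separated molecules at ωB97M-V/def2-TZVP//B3LYP-D3(BJ)/def2-SVP in the gas phase. The low modes after Grimme bring a 25.4 kcal/mol barrier in free energy (low modes after Grimme, 1 atm) above the separated molecules at ωB97M-V/def2-TZVP//B3LYP-D3(BJ)/def2-SVP in the gas phase. The standard state of a free energy names the reference at which each species is counted, and for dissolved molecules that reference is a fixed concentration, not a fixed gas pressure. The molar standard state brings a 23.6 kcal/mol barrier in free energy (harmonic, 1 M) above the separated molecules at ωB97M-V/def2-TZVP//B3LYP-D3(BJ)/def2-SVP in the gas phase. With the low modes after Grimme, that state brings a 23.5 kcal/mol barrier in free energy (low modes after Grimme, 1 M) above the separated molecules at ωB97M-V/def2-TZVP//B3LYP-D3(BJ)/def2-SVP in the gas phase.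

From where is the barrier counted? The two partners also form a complex, and that complex is a second zero. Counted from there, the step shows a 15.4 kcal/mol barrier in electronic energy above the complex of the two partners at ωB97M-V/def2-TZVP//B3LYP-D3(BJ)/def2-SVP in the gas phase. The same zero gives a 19.9 kcal/mol barrier in free energy (harmonic, 1 atm) above the complex of the two partners at ωB97M-V/def2-TZVP//B3LYP-D3(BJ)/def2-SVP in the gas phase.

The path ends at the product. The step has a -33.1 kcal/mol reaction energy in electronic energy between the minima at the two ends of the path at ωB97M-V/def2-TZVP//B3LYP-D3(BJ)/def2-SVP in the gas phase. The same path shows a -30.8 kcal/mol reaction energy in electronic energy between the minima at the two ends of the path at B3LYP-D3(BJ)/def2-SVP in the gas phase. The whole step has a -40.3 kcal/mol reaction energy in electronic energy between the separate, relaxed molecules of the two sides at ωB97M-V/def2-TZVP//B3LYP-D3(BJ)/def2-SVP in the gas phase. The blind forecast of -24.0 kcal/mol for the reaction energy in electronic energy between the separate, relaxed molecules of the two sides at ωB97M-V/def2-TZVP//B3LYP-D3(BJ)/def2-SVP in the gas phase was 16.3 kcal/mol too high.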